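What does this step do to its two molecules, atom by atom? Look first at which groups sit on the reacting atoms in `C[B:1](C)[O:7][CH:9]=[CH2:3].COC(=O)OC[CH:5]=[O:2]>>COC(=O)OC[C@H:5]([CH2:3][CH:9]=[O:7])[O:2][B:1](C)C`.

The step drawn here, read from left to right, is an aldol addition of a boron enolate to an aldehyde over a ring of six in which boron passes from the enolate's oxygen to the aldehyde's.

On the left stands the enolate `[CH2:3]=[CH:9][O:7][B:1](C)C`. Its B1 carries two methyl groups and O7, and O7 is bonded to C9. C9 bears one hydrogen and is joined by a double bond to C3, a methylene end. Beside it stands the aldehyde `COC(=O)OC[CH:5]=[O:2]`, with its double bond between C5 and O2. C5 bears one hydrogen and a methylene group, and that methylene group carries the oxygen of a methyl carbonate.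

On the right stands a single molecule, `COC(=O)OC[C@H:5]([CH2:3][CH:9]=[O:7])[O:2][B:1](C)C`. The new bonds are C3-C5 and B1-O2, and the bond that is gone is O7-B1. C9-O7 rises to a double bond, while C3-C9 and O2-C5 each drop to a single bond. C5 is drawn as a stereocentre, and its four substituents are hydrogen, O2, C3 and the methylene group with the carbonate. C3 is a methylene group between C5 and C9. C9 is an aldehyde carbon with O7 as its oxygen. O2 bears B1, and B1 bears two methyl groups.

Both levels are run on one set of geometries, from B3LYP-D3(BJ)/def2-SVP; the comparison is of electronic energies in the gas phase; each reaction energy is taken between the separate, relaxed molecules of the two sides.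

From B3LYP-D3(BJ)/def2-SVP to B3LYP-D3(BJ)/def2-TZVP this step's reaction energy goes from -32.3 kcal/mol to -26.2 kcal/mol, a shift of +6.1 kcal/mol.

In this class, with 70 steps counted, the same change of level shifts the reaction energy by +5.0 kcal/mol in the median, by +4.2 kcal/mol to +5.8 kcal/mol in eight of ten; this step is among those counted and lies over that span.

As to a further step of the class, its reaction energy at B3LYP-D3(BJ)/def2-SVP plus 5.0 kcal/mol stands for the one at B3LYP-D3(BJ)/def2-TZVP, allowing 0.8 kcal/mol, as far as that span reaches from the median; that margin is on the change of level alone.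

On this step: -32.3 kcal/mol plus 5.0 kcal/mol gives -27.3 kcal/mol, against -26.2 kcal/mol at B3LYP-D3(BJ)/def2-TZVP; the difference, 1.1 kcal/mol, is outside the margin; taken over unchanged, the value at B3LYP-D3(BJ)/def2-SVP would lie 6.1 kcal/mol from the one at B3LYP-D3(BJ)/def2-TZVP.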